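We begin with what stands on the board: `c1cc2c(c(C(=O)N[C@H](C(Nc3ccccc3)=O)c3ccccc3)cn(C[C:6]#[CH:9])c2nc1Cl)=O.[N+:8](=[N-:5])=[N:3]C1CCCCC1>>c1cccc(c1)[C@H](NC(=O)c1c(=O)c2c(nc(cc2)Cl)n(c1)C[c:6]1[n:5][n:8][n:3](C2CCCCC2)[cH:9]1)C(Nc1ccccc1)=O`. This is a cycloaddition of an azide to a terminal alkyne that gives the 1,4-triazole. Let us read the left side slowly. The substrate ends in a terminal alkyne: a triple bond joins C6 and C9, C9 bears the hydrogen, and C6 bears a methylene group tied to a ring nitrogen of a chlorinated bicycle. The other side of that bicycle carries an amide chain with two phenyl rings. In the cyclohexyl azide, N3 carries the cyclohexyl ring, N8 sits in the middle, and N5 stands at the end of the chain. On the right the two molecules have become one, joined through a five-membered triazole ring. We mark the two bonds that form, C9-N3 and C6-N5, and we trace the new ring as C6, C9, N3, N8, N5.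

Before any calculation, we ask what somebody could guess from this drawing. The forecaster was shown the drawings, the bonds that change, the method and what was asked, but no number. It reasoned that the methylene group would insulate the alkyne from the bicycle. The forecaster expected the barrier to resemble that of a simple alkyl azide with a similar alkyne. It thought the cost of bending both partners out of linearity would dominate. It judged that early orbital interaction would repay that cost only in part. It assumed that contacts between the azide and the large substrate would add a little to the barrier. It reasoned that electronic energy in the gas phase would carry no entropy penalty.

The forecaster then pictured a transition state with the two forming bonds slightly unequal. It thought the terminal carbon C9 would be open to close approach. It argued that N3 would carry the largest coefficient in the azide's highest occupied orbital. It expected the methylene substituent on C6 to keep N5 somewhat farther away. The forecaster concluded that C9-N3 would be the more advanced bond and C6-N5 the longer one.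

Now we turn to the calculation. The zero is the partners' complex, in gas-phase electronic energy. Both geometries and energies were obtained with OrbMol v2 (a neural network potential). The potential approximates ωB97M-V with def2-TZVPD. A small network taught on similar steps at the potential's target DFT level corrected geometries and energies alike. Bond orders (Wiberg) and charges are from GFN2-xTB.

We take the height of the step now, and the computation yields a barrier of 26.5 kcal/mol. The blind guess of 22.0 kcal/mol for the barrier was 4.5 kcal/mol too low. For the step as a whole we write down an energy change of -66.7 kcal/mol between the minima at either end. The start is one located arrangement of the partners, in one conformer, which need not be the lowest.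

Next we look at the bonds between the atoms of each partner. The saddle point shows a C9-C6 bond order of 2.55 in the transition state, an N3-N8 bond order of 1.49 and an N8-N5 bond order of 2.07.

We come to the new bonds, taking C9-N3 up on the board. The saddle point has a C9-N3 bond order of 0.30. The optimised structure there shows a C9-N3 separation of 2.06 Å at the saddle point. The guess of 2.05 Å for C9-N3 was 0.01 Å too short. In the product we note C9-N3 of length 1.35 Å at the path's product end, and beside it a C6-N5 distance of 1.36 Å at the product end of the path.

That leaves C6-N5 at the transition state, where we find a C6-N5 bond order of 0.27 at the transition state. The same structure gives a C6-N5 separation of 2.16 Å at the saddle point. The forecast of 2.20 Å for C6-N5 came out 0.04 Å too long.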